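Let us put the step on the board: `C(CCCCC[C@H]1SC([C:1](=[CH2:3])[C@@H]1C(O)=O)=O)CC.F[C:7](F)F>>F[C:7]([CH2:3][C:1]1C(S[C@@H]([C@H]1C(=O)O)CCCCCCCC)=O)(F)F`. C3 is a methylene carbon, doubly bonded to C1 and bearing two hydrogens. C1 belongs to a five-membered ring that also holds a sulfur atom. One ring neighbour of C1 is a carbonyl carbon, itself bonded to that sulfur; the other is a ring carbon bearing the carboxylic acid group. The octyl chain is on the remaining ring carbon, between the sulfur and the acid-bearing carbon. C7, in the trifluoromethyl radical, bears three fluorine atoms and has no other neighbour.

The step is an addition of a carbon radical to the unsubstituted end of an alkene that bears a carbonyl group.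

We read off one new bond, C3-C7, and nothing breaks as drawn. C3-C1 becomes single, and the drawn product has its radical centre on C1, beside the carbonyl carbon. How far apart are C3 and C7 in the transition structure? And how does C3-C1 look there, beside the same bond in the two minima?

We find C3-C7 of length 2.48 Å in the transition state, alongside C3-C1 at 1.34 Å in the transition state. For the same bond on either side we write up C3-C1 at 1.32 Å at the reactant end and C3-C1 at 1.49 Å at the product end. The new bond, for its part, shows C3-C7 measuring 1.52 Å at the path's product end.

Now the energies: how high is the climb, and where does the step finish?

OrbMol v2 (a neural network potential) supplied the geometries and energies. Throughout, counting starts at the complex of the two partners, in gas-phase free energy (Grimme's treatment of low modes, 298 K, 1 atm). The substrate and the radical face a 2.7 kcal/mol barrier. The balance of the step is a -39.7 kcal/mol reaction energy, from the first minimum to the last. The start is one located arrangement of the partners, in one conformer, which need not be the lowest. The potential was built to copy ωB97M-V in def2-TZVPD.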